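`CO[C:6]([CH:5]=[CH2:1])=[CH2:4].C[C:8](c1ccccc1)=[S:7]`

Two bonds have to be made, C1-C8 and C4-S7, in the reaction `CO[C:6]([CH:5]=[CH2:1])=[CH2:4].C[C:8](c1ccccc1)=[S:7]>>CO[C:6]1=[CH:5][CH2:1][C@:8](C)(c2ccccc2)[S:7][CH2:4]1`. The step drawn here, read from left to right, is a hetero-Diels-Alder reaction of a diene with a thiocarbonyl compound. No bond is drawn as broken outright; the drawn changes lie among the double bonds. The diene is `[CH2:1]=[CH:5][C:6](=[CH2:4])OC`, a chain of four carbons, C1, C5, C6 and C4, with the double bonds C1-C5 and C6-C4. Its two ends are methylene groups: C1 is joined to C5, which bears one hydrogen, and C4 is joined to C6, the inner carbon that bears the methoxy group through its oxygen. The thiocarbonyl partner is `C[C:8](=[S:7])c1ccccc1`: C8 carries a methyl group and a phenyl group, and S7 is joined to C8 alone, by the double bond C8-S7. At one end of the diene, C1 takes up C8 as C1-C8 forms, and C1-C5 drops to a single bond. At the other end, C4 takes up the sulfur as C4-S7 forms, and C6-C4 drops to a single bond. Inside the diene, C5-C6 rises to a double bond, and in the partner C8-S7 drops to a single bond. The product `CO[C:6]1=[CH:5][CH2:1][C@:8](C)(c2ccccc2)[S:7][CH2:4]1` holds a new six-membered ring of five carbons and one sulfur, in which C8 bears the methyl group, the phenyl group, C1 and S7 and is drawn as a stereocentre, while S7 links C8 to C4. In this class two molecules meet at the saddle point; its barriers here are measured from the separated molecules, at B3LYP-D3(BJ)/def2-SVP, on that level's own geometries and harmonic frequencies, each gas ideal at 1 atm, 298.15 K. The Gibbs free energy of activation is the electronic barrier plus the changes in zero-point energy and thermal enthalpy, plus the entropy term, which is minus the temperature times the change in entropy. This step's barrier goes from 7.8 kcal/mol in electronic energy to 22.8 kcal/mol in free energy: by +15.0 kcal/mol. The entropy term alone comes to +14.3 kcal/mol: at the saddle point two molecules move as one unit, and free motion has turned into vibration. Over 148 counted steps of the class: a median correction of +14.7 kcal/mol, +13.8 kcal/mol to +15.8 kcal/mol for four in five; this step's correction lies inside that range. An estimate for a further step of the class: its electronic barrier and 14.7 kcal/mol on top, give or take 1.1 kcal/mol; at least four counted steps in five bear that out. Applied here the rule yields 22.5 kcal/mol, the calculation 22.8 kcal/mol; that leaves 0.3 kcal/mol, which is inside the margin.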